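What happens to the atoms of this step, and how large is its barrier?

Start with the groups around the reacting atoms in the drawing: `C[C:9]1=[CH:6][CH:5]=[C:3](c2ccccn2)[CH2:13][CH2:11]1.[CH:1]#[CH:7]>>C[c:9]1[cH:6][cH:5][c:3](-c2ccccn2)[cH:13][cH:11]1.[CH2:1]=[CH2:7]`. As drawn, from left to right, this step is a transfer of two hydrogens from a cyclohexadiene to an alkyne, drawn as one step.

The first molecule is a six-membered carbon ring. Two of its carbons, C13 and C11, are neighbouring methylene carbons, and the other four, C3, C5, C6 and C9, carry two double bonds, C5-C3 and C9-C6, linked through C6-C5. C13 stands next to C3, which carries a pyridine ring, attached through the pyridine carbon beside its nitrogen. C11 stands next to C9, which carries a methyl group. C13 bears H13 and a second hydrogen, and C11 bears H11 and a second hydrogen. The other molecule is ethyne: C1 and C7 are joined by a triple bond, and each bears one hydrogen.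

Two bonds break and two form. H13-C13 breaks and H13-C1 forms, with H13 ending on C1. C11-H11 breaks and H11-C7 forms, with H11 ending on C7. C1-C7 drops to a double bond. C13-C11, C13-C3, C11-C9 and C6-C5 gain double-bond character, while C9-C6 and C5-C3, drawn double in the first molecule, become bonds of a benzene ring. That benzene ring is what is new on one side, with one hydrogen on each of C13 and C11. On the other side stands ethene, in which C1 bears the former H13 and its original hydrogen, and C7 bears the former H11 and its original hydrogen.

In this class two molecules meet at the saddle point; level, geometries and harmonic frequencies: B3LYP-D3(BJ)/def2-SVP; ideal gases, 298.15 K, 1 atm each; barriers count from the separated molecules. Zero-point energy, thermal enthalpy and entropy all change on the way up; the first two changes, and minus the temperature times the third, make the electronic barrier a free energy of activation. +7.4 kcal/mol: that is the correction of this step, whose barrier is 21.8 kcal/mol in electronic energy and 29.2 kcal/mol in free energy. +10.9 kcal/mol is the entropy term by itself: where two molecules moved and turned freely, one unit does so at the saddle point, and the rest has become vibration. Among 46 steps of this class the correction runs from +7.1 kcal/mol to +9.1 kcal/mol in four cases of five, with +7.6 kcal/mol as its median; the step told here lies inside that range. A margin of 1.5 kcal/mol around the electronic barrier plus 7.6 kcal/mol took in at least four in five of these steps: keep it for a further step. 21.8 kcal/mol plus 7.6 kcal/mol makes 29.4 kcal/mol; computed: 29.2 kcal/mol; the gap, 0.2 kcal/mol, lies inside the margin. On the same geometries the more reliable ωB97M-V/def2-TZVP gives this step an electronic barrier of 32.4 kcal/mol.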